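Question: for the rearrangement `NC(=O)[c:11]1[cH:1]cc[c:6]([O:10][CH2:8][CH:9]=[CH2:4])[cH:3]1>>NC(=O)[C:11]1=[CH:1]C=C[C:6](=[O:10])[C@H:3]1[CH2:4][CH:9]=[CH2:8]`, where along the path do the bonds change, in what sequence, and how high is the barrier?

Start with the reactant `[CH2:4]=[CH:9][CH2:8][O:10][c:6]1cc[cH:1][c:11](C(N)=O)[cH:3]1` as drawn. It is a benzene ring that bears two groups: an allyloxy group on C6 and a primary carboxamide group on C11. Between these two ring carbons lies C3, which carries only a hydrogen. The oxygen O10 is joined to the methylene carbon C8, this to C9, and C9 is doubly bonded to the terminal carbon C4. In the product `[CH2:8]=[CH:9][CH2:4][C@@H:3]1[C:6](=[O:10])C=C[CH:1]=[C:11]1C(N)=O` the allyl chain hangs on C3, which is now a tetrahedral stereocentre, and C6 is a carbonyl carbon. The new bond is C3-C4, which forms. O10-C8 breaks. C6-O10 rises to a double bond, C8-C9 rises to a double bond, and C9-C4 drops to a single bond. The atoms C3, C6, O10, C8, C9 and C4 make up the six-membered ring of the transition state, whose shape is a boat; C11 and C1 lie outside that ring.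

What would one expect from these structures alone? The forecaster reasoned that the allyl group would migrate from oxygen to the ortho carbon in a single sigmatropic event with one saddle point. It thought that making the bond to the ring carbon should cost the ring its cyclic conjugation, so that the breaking of the carbon-oxygen bond should run ahead of the making of the carbon-carbon bond. The forecaster judged that the saddle point would sit about midway along the path. For the height, the forecaster argued that the boat shape should lie above a chair, and that the carboxamide group should add a small further amount to the barrier.

Now follow the path. Two conventions are needed: energies are given in electronic energy at B3LYP-D3(BJ)/def2-SVP in the gas phase, unless something else is named, and a barrier is counted from the minimum at the reactant end of the path, and the bond orders are of Wiberg's kind, in the IAO basis. At the reactant end of the stretch, look at how the allyl terminus stands to C3 and at the ether bond: at 1% of the stretch of the path in which the bonds change the electronic energy at B3LYP-D3(BJ)/def2-SVP in the gas phase is 14.2 kcal/mol above the minimum at the reactant end of the path, with C3-C4 at 2.67 Å (bond order 0.03), O10-C8 at 1.51 Å (0.86). The next thing to ask is where the top lies. For the summit the calculation gives a barrier of 35.7 kcal/mol in electronic energy above the minimum at the reactant end of the path at B3LYP-D3(BJ)/def2-SVP in the gas phase, and the single-point refinement on the same geometry gives a barrier of 42.8 kcal/mol in electronic energy above the minimum at the reactant end of the path at ωB97M-V/def2-TZVP//B3LYP-D3(BJ)/def2-SVP in the gas phase. As to the height, the blind forecast of 36.0 kcal/mol for the barrier in electronic energy above the minimum at the reactant end of the path at B3LYP-D3(BJ)/def2-SVP in the gas phase was 0.3 kcal/mol too high, which counts as a hit. Location of the saddle point: the blind forecast that the transition state would be central holds: judged by how far the bond changes have come, the transition state is central.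

Beyond the top, look once again at the allyl terminus and at the ether oxygen, now at the product end of the stretch: at 96% of the stretch of the path in which the bonds change the electronic energy at B3LYP-D3(BJ)/def2-SVP in the gas phase is 24.0 kcal/mol above the minimum at the reactant end of the path, with C3-C4 at 1.73 Å (bond order 0.82), O10-C8 at 2.51 Å (0.04). Two questions remain, the sequence of the changes and the number of stages. The blind forecast that O10-C8 would change before C3-C4 along the path holds: along the path O10-C8 changes before C3-C4. On the course of the path as a whole, the forecast that the path would run in one stage holds: along the path the bonds change in one stage.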